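`O=[C:4]=[CH:8]F.COC(=O)OC[CH:1]=[O:5]>>COC(=O)OC[C@H:1]1[C@H:8](F)[C:4](=O)[O:5]1`

`CS[CH:8]=[C:4]=O.COC(=O)OC[CH:1]=[O:5]>>COC(=O)OC[C@@H:1]1[C@@H:8](SC)[C:4](=O)[O:5]1`

The two reactions drawn here belong to one class: read from left to right, each is a [2+2] cycloaddition of a ketene with a carbonyl compound to a beta-lactone.

The one change between the two drawings is the group on C8: a fluorine atom in the fluoro member, and in the methylthio member a sulfur atom bound to C8 and carrying a methyl group. In each ketene, C8 bears one hydrogen and that group and is double-bonded to C4, and C4 is double-bonded to its own oxygen. The partner is the same aldehyde in both members: C1 carries one hydrogen, is double-bonded to O5, and is tied through a methylene group and an oxygen atom to a methyl carbonate. Two new bonds form, C8-C1 and C4-O5. The C8-C4 double bond drops to a single bond, the C1-O5 double bond drops to a single bond, and no bond breaks outright. The changed group stands directly on a reacting atom, C8, which takes on the new bond to C1. Each product is a lactone with a four-membered ring. That ring runs C1, C8, C4, O5 and back to C1, with the carbonyl oxygen still on C4, the fluorine or the methylthio group on C8, and the carbonate side chain on C1.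

Which barrier is the lower is said only for gaps over 1.0 kcal/mol; for either member a barrier is the height above the separated molecules; all barriers here are electronic energies from one level, B3LYP-D3(BJ)/def2-SVP; each structure is the one optimised in the gas phase, and the solvent model is laid on it by a single point.

For the fluoro member the barrier in the gas phase is 7.6 kcal/mol, for the methylthio member it is 14.7 kcal/mol, a gap of 7.1 kcal/mol with the fluoro member as the lower.

The barriers in a conductor-like polarizable continuum model of toluene are 9.0 kcal/mol for the fluoro member and 15.1 kcal/mol for the methylthio member; the fluoro member's is the lower by 6.1 kcal/mol.

With the change of medium the fluoro member's barrier moves by +1.4 kcal/mol and the methylthio member's by +0.4 kcal/mol; the gap, the methylthio member's barrier less the fluoro member's, goes from +7.1 kcal/mol to +6.1 kcal/mol: a move of 1.0 kcal/mol.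

With 458 pairs of 356 reactions of this class counted, by size, the median move is 0.5 kcal/mol for a barrier and 0.3 kcal/mol for a gap, and eight gaps of ten move by 0.7 kcal/mol or less; 335 of the pairs have a gap that is called in the gas phase: in the conductor-like model of toluene the order is kept in 318 of these, turned round in none and too close to call in 17; the count holds this pair too.

For a further pair of this class, the gap in the conductor-like model of toluene is estimated as the gap in the gas phase, plus or minus 0.7 kcal/mol in eight cases of ten; a single barrier moves further, though by less than twice as much: 0.5 kcal/mol in the median against 0.3 kcal/mol; what is counted is how the change of medium carries through a pair, not the error of the continuum model.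

The gap of this pair moves by 1.0 kcal/mol, which lies beyond the 0.7 kcal/mol of eight in ten; the fluoro member has the lower barrier in the gas phase and in the conductor-like model of toluene alike: the order holds.

How often such an estimate holds was counted on some computed cases of the class; for further cases it may hold less often.

On the same geometries the more reliable ωB97M-V/def2-TZVP gives gas-phase barriers of 12.1 kcal/mol for the fluoro member and 22.6 kcal/mol for the methylthio member.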